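In `CC[C@@H]1[C@@H](C=O)[C@@H:3]2[CH:4]=[N:8][C@H:1]1[N:2]=[N:7]2>>CC[C@@H]1[C@@H](C=O)[CH:3]=[CH:4][N:8]=[CH:1]1.[N:7]#[N:2]`, an ethyl group and a formyl group stand next to the reacting atoms: the carbon bearing the ethyl group is bonded to C1, and the carbon bearing the formyl group is bonded to C3. As drawn, from left to right, this step is a retro-Diels-Alder loss of dinitrogen from the bicyclic adduct of an azine and an alkene. The reactant is a bicycle of three six-membered rings that share the bridgeheads C1 and C3, each of which bears one hydrogen. Three bridges of two atoms each join these bridgeheads: the two substituted carbons, the doubly bonded pair C4 and N8, and the doubly bonded pair N2 and N7. C1 carries N2 and N8, while C3 carries N7 and C4. Two bonds break, C3-N7 and N2-C1, and this frees N2 and N7 as dinitrogen, `N#N`, with a triple bond between them. The other product, `CC[C@H]1[CH:1]=[N:8][CH:4]=[CH:3][C@@H]1C=O`, is a single six-membered ring of five carbons and one nitrogen. In it, C3-C4 rises to a double bond, C1-N8 rises to a double bond, and N8-C4 drops to a single bond. Geometries from B3LYP-D3(BJ)/def2-SVP; on them electronic energies in the gas phase, barriers from the reactant at its lowest located minimum. This step's barrier reads 9.5 kcal/mol at M06-2X/def2-TZVP and 10.8 kcal/mol at ωB97M-V/def2-TZVP, a move by +1.3 kcal/mol. That move has a median of +1.3 kcal/mol in its class (376 steps computed alike) and runs from +1.2 kcal/mol to +1.5 kcal/mol in eight of ten: this step lies inside that span. What carries over to a next step computed alike is the barrier at M06-2X/def2-TZVP plus the class's median, with an allowance of 0.2 kcal/mol, as an estimate of the barrier at ωB97M-V/def2-TZVP: the sum lay that near in eight of ten or more of the steps counted. If nothing is added, this step's barrier at M06-2X/def2-TZVP is 1.3 kcal/mol off the one at ωB97M-V/def2-TZVP; the class's median added gives a sum of 10.8 kcal/mol, 0.0 kcal/mol away: within the allowance. None of the 376 steps counted is this step.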